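I start with the two molecules as drawn. One is `C[C@@H]1C=C(C(=O)C(F)(F)F)CN=N1`, with a trifluoroacetyl group. The other is `COC(OC)C1=C[C@@H](C)N=NC1`, with a dimethoxymethyl group. Each is a ring of six atoms with one carbon-carbon double bond and one nitrogen-nitrogen double bond. I write the trifluoroacetyl step out with labels: `C[C@@H:9]1[CH:2]=[C:1](C(=O)C(F)(F)F)[CH2:6][N:4]=[N:7]1>>C/[CH:9]=[CH:2]\[C:1](C(=O)C(F)(F)F)=[CH2:6].[N:4]#[N:7]`. The dimethoxymethyl step uses the same labels.

Now I read the ring. C1 bears the varied group. C9 bears a methyl group. C6 is a methylene between C1 and N4. Next I commit to the bond changes. C9-N7 breaks. C6-N4 breaks. C9-C2 rises to a double bond. C1-C6 rises to a double bond. C2-C1 drops to a single bond. N4-N7 rises to a triple bond. Dinitrogen leaves and a diene stays behind. The varied group sits directly on an atom that changes its bonds. That atom is next to C6.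

What would one expect from the structures? The forecaster reasoned that the dimethoxymethyl group would leave the breaking bonds alone. The forecaster pictured the trifluoroacetyl group as a strong acceptor conjugated with the ring double bond. The forecaster mistakenly argued that density developing at C6 would flow through C1 into the carbonyl, but C1 is the middle carbon of the C6-C1-C2 allyl unit, so that density would spread to C2 instead. The forecaster expected the trifluoroacetyl member to have the lower barrier. The forecaster guessed a definite size for the gap as well.

What follows is electronic energy at ωB97M-V/def2-TZVP on geometries from B3LYP-D3(BJ)/def2-SVP in the gas phase wherever nothing else is named, with each barrier counted from the reactant at its lowest located minimum. On the direction: the blind forecast that the trifluoroacetyl member would have the lower barrier holds: the barrier in electronic energy above the reactant at its lowest located minimum at ωB97M-V/def2-TZVP//B3LYP-D3(BJ)/def2-SVP in the gas phase for the dimethoxymethyl member, 18.2 kcal/mol, is higher than that for the trifluoroacetyl member, 16.2 kcal/mol. The blind forecast of 2.0 kcal/mol for the gap by which the trifluoroacetyl member would lie below the other, both barriers taken in electronic energy above the reactant at its lowest located minimum at ωB97M-V/def2-TZVP//B3LYP-D3(BJ)/def2-SVP in the gas phase, came out exactly right, which counts as a hit. Now I set the two members side by side. In the calculation, the barrier in electronic energy above the reactant at its lowest located minimum at ωB97M-V/def2-TZVP//B3LYP-D3(BJ)/def2-SVP in the gas phase of the trifluoroacetyl member lies 2.0 kcal/mol below that of the dimethoxymethyl member.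

I turn to the transition states. By bond order is meant the Wiberg bond order in the IAO basis, at B3LYP-D3(BJ)/def2-SVP. The varied group stands on C1. C6 is bonded to C1. The next bond to ask about is C6-N4. The share of its change in bond order that C6-N4 has made at the transition state of the dimethoxymethyl member, 41%, is larger than that at the transition state of the trifluoroacetyl member, 32%. Then I turn to C9, the carbon with the methyl group. C9-N7 is the other bond that breaks. The share of its change in bond order that C9-N7 has made at the transition state of the trifluoroacetyl member, 49%, is larger than that at the transition state of the dimethoxymethyl member, 42%. I take the two bonds as a pair now. The mean share of their change in bond order that the two breaking bonds have made at the transition state of the dimethoxymethyl member, 41%, and that at the transition state of the trifluoroacetyl member, 40%, are about the same. Within the dimethoxymethyl member I compare the pair directly: at the transition state of the dimethoxymethyl member, C9-N7 and C6-N4 are about equally far along.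

How evenly do the two bonds change? The synchronicity at the transition state of the trifluoroacetyl member, 0.79, is smaller than that at the transition state of the dimethoxymethyl member, 0.98. And where on the path does each saddle point stand? The transition state is central in both members.

Last comes the end of the step, with dinitrogen gone and the diene free. The reaction energy in electronic energy between the separate, relaxed molecules of the two sides at ωB97M-V/def2-TZVP//B3LYP-D3(BJ)/def2-SVP in the gas phase for the dimethoxymethyl member, -33.1 kcal/mol, and that for the trifluoroacetyl member, -33.1 kcal/mol, are about the same. The calculation holds a second pair of barriers: the barrier in electronic energy above the reactant at its lowest located minimum at B3LYP-D3(BJ)/def2-SVP in the gas phase for the trifluoroacetyl member, 12.0 kcal/mol, is lower than that for the dimethoxymethyl member, 13.7 kcal/mol.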